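The step runs as drawn: `[RhH2+:4]<-1<-2(<-[CH2:2]=[CH:8]2C[C@@H]2[N:1]=C(N)C=C(C)C2)(<-[P:6](c2ccccc2)(c2ccccc2)CCC[P:7]1(c1ccccc1)c1ccccc1)<-[OH:5]C>>[RhH+:4]<-1(<-[P:7](c2ccccc2)(c2ccccc2)CCC[P:6]1(c1ccccc1)c1ccccc1)(<-[OH:5]C)[C@@H:8](C[C@H]1CC(C)=CC(=[N:1]1)N)[CH3:2]` Start at the methyl group on the six-membered ring. The carbon-carbon double bond of the ring leads to the carbon bearing the amino group, and that carbon is double-bonded to N1, which joins the ring carbon carrying a methylene link. That link ends at C8, whose double bond to C2 lies side-on against Rh4, beside H4 and a second hydrogen on the metal. In the starting complex Rh4 holds bis(diphenylphosphino)propane and methanol. The step is a hydride shift from a cationic rhodium dihydride to the end carbon of a bound alkene. The system carries one positive charge overall, with no counterion. Geometries and energies were taken from a neural network potential named OrbMol v2. The alkene starts lined up with the bond from Rh4 to H4, so no turn is in the barrier.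

A forecast made beforehand saw a note on the starting form, the drawing and the kind of step, and no number. It read the wide-bite chelate and the weakly held methanol as the setting of a reactive cationic dihydride, and it reasoned that the positive charge made the alkene electrophilic and the hydride labile, with little reorganisation needed. It sent H4 to the terminal carbon and slid the metal onto C8, giving a branched secondary alkyl that pressed against the phenyl groups, at a cost in strain felt more in the product than at the saddle. N1 stayed off the metal in its view and added only polarisation and dispersion contacts. It pictured the product as an alkyl hydride with an open site, probably eased by an agostic contact from the new methyl group. Trading a metal-hydrogen bond and the hold of the alkene for a carbon-hydrogen and a metal-carbon bond looked moderately downhill, with the lost coordination limiting the gain. It settled on a small barrier and a fairly early saddle, the hydride staying near the metal as it bridged to C2.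

One arrangement of the ligands was computed. C2-H4 forms while Rh4-H4 and Rh4-C2 turn into an agostic contact. In the reactant form Rh4-H4 is 1.56 Å, at the saddle point 1.61 Å, in the product form 1.83 Å. The forecast of 1.70 Å for Rh4-H4 at the saddle ended up 0.09 Å too long. Rh4-C2 is 2.30 Å in the reactant form, 2.24 Å in the transition structure and 2.31 Å in the product form. C8-C2 is 1.37 Å in the reactant form, 1.42 Å at the saddle point and 1.49 Å in the product form. In the product form C2-H4 is 1.19 Å. The drawing leaves it out, but at the end H4 and C2 are still held by Rh4, an agostic contact. The saddle-point length of C2-H4 is left out, as the method fixes it less well. Rh4-C8 moves from 2.17 Å in the transition state to 2.07 Å in the product form. Rh4-P7 passes from 2.40 Å in the reactant form to 2.34 Å in the transition state and to 2.24 Å in the product form. At the transition state Rh4-P6 comes to 2.32 Å; it is 2.27 Å in the reactant form and 2.36 Å in the product form. The distance H5···N1 keeps the value 1.6 Å from start to end.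

OrbMol v2 imitates ωB97M-V/def2-TZVPD, and a small network trained at that level on like steps corrected its electronic energies. Zero-point energy is not part of the electronic energies, while a hydrogen moves in this step. Counting starts at the first minimum, with gas-phase electronic energy. The hydrogen crosses a 2.9 kcal/mol barrier. The barrier comes from one initial conformer. The guess for the barrier, 6.5 kcal/mol, proved 3.6 kcal/mol too high. Counted from the start, the final form is 2.0 kcal/mol lower. The forecast of -7.0 kcal/mol for the end minus the start came out 5.0 kcal/mol too low. The product form faces an activation barrier of 4.9 kcal/mol for the way back. One barrier of the step, forward or back, is near the error of the method.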